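Here is today's step, so keep the drawing in front of you: `O=C[C:7]([CH:9]=[CH2:6])=[CH2:1].Clc1ccccc1[CH:4]=[O:3]>>O=C[C:7]1=[CH:9][CH2:6][O:3][C@@H:4](c2ccccc2Cl)[CH2:1]1`. On first seeing these two molecules, the forecaster thought that both were electron-poor, and it reasoned that their orbitals would be poorly matched.

The step drawn here, read from left to right, is a hetero-Diels-Alder reaction of a diene with a heterodienophile. Partner A is `[CH2:6]=[CH:9][C:7](=[CH2:1])C=O`, which bears C1, C6, C7 and C9, and partner B is `[O:3]=[CH:4]c1ccccc1Cl`, which bears O3 and C4.

Before we go on, read the drawing with me. In partner A, C1 and C6 are the two methylene ends of the diene, C9 is the carbon between C6 and C7, and C7 carries the formyl group. In partner B, C4 is the aldehyde carbon, and the aryl ring attached to it has a chlorine on the neighbouring ring carbon. What must change? Two bonds form, C1-C4 and C6-O3, and a ring of six atoms closes. C4-O3 drops to a single bond. C1-C7 and C9-C6 drop to single bonds, and C7-C9 rises to a double bond. The formyl group stays on C7, and the chlorophenyl group stays on C4.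

Now put yourself in the forecaster's place. How high should the barrier be? The forecaster reasoned that the poor orbital matching would push the barrier up. It also expected a free-energy penalty from the loss of translational and rotational freedom when two molecules become one.

And the two new bonds? The forecaster argued that the formyl group would polarize the diene and make C1 the more nucleophilic end, but that was a mistake: the formyl group is a π acceptor and makes C1 the electrophilic end. On that premise, the forecaster expected C1 to attack the electrophilic carbonyl carbon C4, so C1-C4 should be the bond that runs ahead. The forecaster thought that C6-O3 would form later and stay clearly longer, since the oxygen lone pairs should engage only as the ring closes. The forecaster judged the overall degree of bond formation to be intermediate, and it pictured a central transition state.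

Now we open the calculation. It locates an endo transition state with a single imaginary frequency of 537i cm-1, and the path has a single stage. Which atoms should you watch along that mode? Look at the two new bonds: of the stretching of the two forming bonds in the imaginary mode, C1-C4 makes up 54%.

How far apart are the atoms that must bond? For the carbon-carbon bond, the optimised structure has C1-C4 at 2.10 Å at the transition state. The forecast of 2.05 Å for C1-C4 turned out 0.05 Å too short, which counts as a hit. The carbon-oxygen bond comes in with C6-O3 at 1.96 Å. The forecast of 2.45 Å for C6-O3 turned out 0.49 Å too long. For scale, the finished ring has C1-C4 at 1.54 Å at the product end of the path and C6-O3 at 1.41 Å.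

Distances are one measure, and you will want a second. By bond order is meant the Wiberg bond order in the IAO basis, by charge the IAO charge, at B3LYP-D3(BJ)/def2-SVP. At the saddle point you find C1-C4 with a bond order of 0.43 at the transition state and C6-O3 with a bond order of 0.41. The carbonyl keeps C4-O3 with a bond order of 1.40. Along the diene chain you find C1-C7 with a bond order of 1.36, C9-C6 with a bond order of 1.43 and C7-C9 with a bond order of 1.38.

How far have the new bonds come? C1-C4 has made 44% of its change in bond order, and C6-O3 has made 42% of its change in bond order. Along the path C1-C4 and C6-O3 change together, with a synchronicity of 0.98 at the transition state. On average the two forming bonds stand at 43% of their change in bond order at the transition state. On the look of the transition state, the blind forecast that the transition state would be central holds: this is a central transition state.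

What about charge passing between the two molecules? Partner A has given up 0.17 e of charge at the transition state, and partner B has taken up 0.17 e of charge at the transition state.

That leaves the energies. Energies are given in free energy (harmonic, 1 M) at ωB97M-V/def2-TZVP//B3LYP-D3(BJ)/def2-SVP in the gas phase and a barrier is counted from the separated molecules, unless something else is named. Where does the whole step end up? The calculation arrives at a -13.9 kcal/mol reaction energy in free energy (harmonic, 1 M) between the separate, relaxed molecules of the two sides at ωB97M-V/def2-TZVP//B3LYP-D3(BJ)/def2-SVP in the gas phase.

And how high is the climb on the way there? Level after level on the same structures (the saddle point and the minima on both sides, from B3LYP-D3(BJ)/def2-SVP), the barrier in free energy (harmonic, 1 M) above the separated molecules in the gas phase reads 29.2 kcal/mol at B3LYP-D3(BJ)/def2-SVP, 29.0 kcal/mol at B3LYP-D3(BJ)/6-31G(d), 32.6 kcal/mol at M06-2X/6-311+G(d,p), 35.1 kcal/mol at ωB97X-D/6-311+G(d,p) and 34.7 kcal/mol at ωB97M-V/def2-TZVP. The blind forecast of 36.0 kcal/mol for the barrier in free energy (harmonic, 1 M) above the separated molecules at ωB97M-V/def2-TZVP//B3LYP-D3(BJ)/def2-SVP in the gas phase turned out 1.3 kcal/mol too high, which counts as a hit.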